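Consider the reactant end of the path, where every bond stands as drawn in `C[C:9](=[S:8])[O:7][c:3]1ccccc1-c1ccccc1`. The aryl ring is held to the rest of the molecule through C3-O7. O7 is joined in turn to C9, which carries a methyl group and a double bond to S8. C9 has three neighbours: the methyl carbon, O7 and S8. S8 has no bond to any other atom in this structure. The ring atom beside C3 bears a second phenyl ring, attached by a single bond.

The whole change is drawn as `C[C:9](=[S:8])[O:7][c:3]1ccccc1-c1ccccc1>>C[C:9]([S:8][c:3]1ccccc1-c1ccccc1)=[O:7]`. The step drawn here, read from left to right, is a 1,3 shift of an aryl group from oxygen to sulfur in O-aryl thiono compounds. The two sides of the arrow are isomers, with the same atoms in a new arrangement. C3-S8 forms and C3-O7 breaks. On the right, C9 holds O7 by a double bond and S8 by a single bond: O7-C9 rises to a double bond and C9-S8 drops to a single bond. C9 stays bonded to both O7 and S8 on the two sides, so the aryl ring changes its partner from oxygen to sulfur. Neither the methyl group nor the second phenyl ring has a bond that changes in the drawing.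

The structures leave the energies and the course of the path open. The setting, unless another is named: electronic energy, B3LYP-D3(BJ)/def2-SVP, the gas phase, with a barrier measured from the minimum at the reactant end of the path. Here by bond order is meant the Wiberg bond order in the IAO basis, by charge the IAO charge.

The atoms to watch along the path are S8 and O7, each with its distance to C3. 24% into the stretch of the path in which the bonds change, the electronic energy at B3LYP-D3(BJ)/def2-SVP in the gas phase stands at 31.6 kcal/mol above the minimum at the reactant end of the path; C3-S8 is 2.45 Å long (bond order 0.20), C3-O7 is 1.64 Å long (0.76).

Where along the stretch does the transition state lie? The transition state comes at 50% of the stretch of the path in which the bonds change. Taken as a pair, how far have C3-S8 and C3-O7 changed at that saddle point? The two forming and breaking bonds have made 54% of their change in bond order at the transition state, on average: by that measure (under 40% early, over 60% late) it is central; where it lies on the way, in per cent of the stretch, is another measure. How high does that saddle point stand above the reactant end? The calculation gives the step a 42.2 kcal/mol barrier in electronic energy above the minimum at the reactant end of the path at B3LYP-D3(BJ)/def2-SVP in the gas phase. Beside it stands a 44.5 kcal/mol barrier in electronic energy above the minimum at the reactant end of the path at ωB97M-V/def2-TZVP//B3LYP-D3(BJ)/def2-SVP in the gas phase. The path has a single stage.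

Return now to C3-S8 and C3-O7. 96% into the stretch of the path in which the bonds change, the electronic energy at B3LYP-D3(BJ)/def2-SVP in the gas phase stands at 18.0 kcal/mol above the minimum at the reactant end of the path; C3-S8 is 2.00 Å long (bond order 0.93), C3-O7 is 2.26 Å long (0.04). At 96% of that stretch the path is not yet at its end: the energy there lies 27.2 kcal/mol above the minimum at the product end of the path. The step carries a -9.2 kcal/mol reaction energy in electronic energy between the minima at the two ends of the path at B3LYP-D3(BJ)/def2-SVP in the gas phase.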